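Read as drawn, both partners carry their substituents directly on the reacting atoms. The step is drawn as `COC(=O)[CH:5]=[N+:1]=[N-:3].O=[N+]([O-])[C:2]1=[CH:8]CCC1>>COC(=O)[C@@H:5]1[N:1]=[N:3][C@@:2]2([N+](=O)[O-])CCC[C@@H:8]12`. In the diazo compound `COC(=O)[CH:5]=[N+:1]=[N-:3]`, C5 bears a hydrogen and the methyl ester group, and the chain runs on from C5 through N1 to the terminal N3. In `O=[N+]([O-])[C:2]1=[CH:8]CCC1`, the double bond C8-C2 lies in a five-membered carbon ring, with the nitro group on C2 and a hydrogen on C8. The step drawn here, read from left to right, is a 1,3-dipolar cycloaddition of a diazo compound to an alkene. Two new bonds form, C5-C8 and N3-C2, while C5-N1 and C8-C2 each drop to a single bond. At the saddle point, the reacting atoms form a ring of five atoms.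

The saddle point and the minima on both sides were optimised at B3LYP-D3(BJ)/def2-SVP, and every other level in this discussion is a single point on those geometries. How high is the barrier at each level? What reaction energy does each level give? And how far does each barrier lie from the one at the level of the geometry? The level is B3LYP-D3(BJ)/def2-SVP in the gas phase, the energies are given in electronic energy and a barrier is counted from the separated molecules, unless something else is named. The optimised structures themselves carry a barrier of 8.6 kcal/mol at B3LYP-D3(BJ)/def2-SVP in the gas phase, in electronic energy, above the separated molecules. Taking one family of levels at a time, the single points open with a barrier of 18.7 kcal/mol at B3LYP/def2-SVP//B3LYP-D3(BJ)/def2-SVP in the gas phase, in electronic energy, above the separated molecules. A change of basis set then yields a barrier of 13.0 kcal/mol at B3LYP-D3(BJ)/def2-TZVP//B3LYP-D3(BJ)/def2-SVP in the gas phase, in electronic energy, above the separated molecules. The next family brings a barrier of 11.5 kcal/mol at M06-2X/6-311+G(d,p)//B3LYP-D3(BJ)/def2-SVP in the gas phase, in electronic energy, above the separated molecules. The final pair of single points comes to a barrier of 11.9 kcal/mol at ωB97X-D/def2-SVP//B3LYP-D3(BJ)/def2-SVP in the gas phase, in electronic energy, above the separated molecules and a barrier of 16.5 kcal/mol at ωB97X-D/def2-TZVP//B3LYP-D3(BJ)/def2-SVP in the gas phase, in electronic energy, above the separated molecules.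

Now the reaction energies, in the same order. The optimised minima give a -26.6 kcal/mol reaction energy at B3LYP-D3(BJ)/def2-SVP in the gas phase, in electronic energy, between the separate, relaxed molecules of the two sides. The single points then yield a -17.4 kcal/mol reaction energy at B3LYP/def2-SVP//B3LYP-D3(BJ)/def2-SVP in the gas phase, in electronic energy, between the separate, relaxed molecules of the two sides and a -20.1 kcal/mol reaction energy at B3LYP-D3(BJ)/def2-TZVP//B3LYP-D3(BJ)/def2-SVP in the gas phase, in electronic energy, between the separate, relaxed molecules of the two sides. The next family brings a -31.2 kcal/mol reaction energy at M06-2X/6-311+G(d,p)//B3LYP-D3(BJ)/def2-SVP in the gas phase, in electronic energy, between the separate, relaxed molecules of the two sides. The final pair comes to a -33.8 kcal/mol reaction energy at ωB97X-D/def2-SVP//B3LYP-D3(BJ)/def2-SVP in the gas phase, in electronic energy, between the separate, relaxed molecules of the two sides and a -27.8 kcal/mol reaction energy at ωB97X-D/def2-TZVP//B3LYP-D3(BJ)/def2-SVP in the gas phase, in electronic energy, between the separate, relaxed molecules of the two sides.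

There remains the distance of each barrier from the level of the geometry, taken level by level. For the opening single point, in electronic energy in the gas phase, the change from B3LYP-D3(BJ)/def2-SVP to B3LYP/def2-SVP//B3LYP-D3(BJ)/def2-SVP raises the barrier, counted from the separated molecules, by 10.1 kcal/mol. With the change of basis set, in electronic energy in the gas phase, the change from B3LYP-D3(BJ)/def2-SVP to B3LYP-D3(BJ)/def2-TZVP//B3LYP-D3(BJ)/def2-SVP raises the barrier, counted from the separated molecules, by 4.4 kcal/mol. The next family stands as follows: in electronic energy in the gas phase, the change from B3LYP-D3(BJ)/def2-SVP to M06-2X/6-311+G(d,p)//B3LYP-D3(BJ)/def2-SVP raises the barrier, counted from the separated molecules, by 2.9 kcal/mol. For the final pair, in electronic energy in the gas phase, the change from B3LYP-D3(BJ)/def2-SVP to ωB97X-D/def2-SVP//B3LYP-D3(BJ)/def2-SVP raises the barrier, counted from the separated molecules, by 3.3 kcal/mol. Its second member completes the account: in electronic energy in the gas phase, the change from B3LYP-D3(BJ)/def2-SVP to ωB97X-D/def2-TZVP//B3LYP-D3(BJ)/def2-SVP raises the barrier, counted from the separated molecules, by 7.9 kcal/mol.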